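Look at the groups first. In `o1[cH:2][cH:3][cH:1][cH:6]1` the carbons C2 and C6 each sit next to the ring oxygen, with C3 and C1 between them. In `NC(=O)[CH:7]=[CH2:8]` the carbon C7 carries the amide group, while C8 is a bare methylene end. The whole step is drawn as `o1[cH:2][cH:3][cH:1][cH:6]1.NC(=O)[CH:7]=[CH2:8]>>NC(=O)[C@@H:7]1[C@H:6]2O[C@H:2]([CH:3]=[CH:1]2)[CH2:8]1`.

The step drawn here, read from left to right, is a Diels-Alder reaction.

The two new bonds are C2-C8 and C6-C7, and the ring oxygen ends up as a bridge between C2 and C6. C8-C7 drops to a single bond, and C3-C1 rises to a double bond. The transition state is endo, with the amide carbonyl group s-cis to the C8-C7 double bond, and its reacting atoms form a ring of six.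

How hard should this be? The forecaster reasoned that the amide group would activate the double bond only mildly. It reasoned that the five-membered ring would be a poor diene, since reacting would cost it the stabilization of the ring. Both points should push the barrier up. The reaction should release energy only weakly, since the adduct would have given up that stabilization.

Unless something else is named, an energy here is an electronic energy at ωB97M-V/def2-TZVP on geometries from B3LYP-D3(BJ)/def2-SVP in the gas phase and a barrier is counted from the separated molecules. The calculation arrives at a barrier of 18.3 kcal/mol at ωB97M-V/def2-TZVP//B3LYP-D3(BJ)/def2-SVP in the gas phase, in electronic energy, above the separated molecules. The blind forecast of 19.5 kcal/mol for the barrier in electronic energy above the separated molecules at ωB97M-V/def2-TZVP//B3LYP-D3(BJ)/def2-SVP in the gas phase lies 1.2 kcal/mol over the calculated value and counts as a hit.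

Each further term belongs to the same saddle point. With the zero-point term, the calculation has a barrier of 19.9 kcal/mol at ωB97M-V/def2-TZVP//B3LYP-D3(BJ)/def2-SVP in the gas phase, in electronic energy with zero-point energy, above the separated molecules. The enthalpy of activation is the heat content of the saddle point minus that of the starting molecules. This kind of energy comes out as a barrier of 19.0 kcal/mol at ωB97M-V/def2-TZVP//B3LYP-D3(BJ)/def2-SVP in the gas phase, in enthalpy, above the separated molecules. Free energy brings a barrier of 32.5 kcal/mol at ωB97M-V/def2-TZVP//B3LYP-D3(BJ)/def2-SVP in the gas phase, in free energy (harmonic, 1 atm), above the separated molecules. A separate treatment of the low modes yields a barrier of 32.8 kcal/mol at ωB97M-V/def2-TZVP//B3LYP-D3(BJ)/def2-SVP in the gas phase, in free energy (low modes after Grimme, 1 atm), above the separated molecules. With the other standard state as well, the figure is a barrier of 30.9 kcal/mol at ωB97M-V/def2-TZVP//B3LYP-D3(BJ)/def2-SVP in the gas phase, in free energy (low modes after Grimme, 1 M), above the separated molecules.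

Now keep the geometries and change the method. The barrier in electronic energy above the separated molecules in the gas phase, always with the saddle point and the minima on both sides as optimised at B3LYP-D3(BJ)/def2-SVP, comes to 15.0 kcal/mol at B3LYP-D3(BJ)/def2-SVP, 21.9 kcal/mol at B3LYP/6-31G(d), 13.9 kcal/mol at B3LYP-D3(BJ)/6-31G(d), 14.6 kcal/mol at M06-2X/6-31G(d) and 18.3 kcal/mol at ωB97M-V/def2-TZVP. With B3LYP-D3(BJ)/def2-SVP as the reference, B3LYP/6-31G(d)//B3LYP-D3(BJ)/def2-SVP gives a barrier, counted from the separated molecules, that is 6.9 kcal/mol higher, in electronic energy in the gas phase.

Solvent comes last. Going from the gas phase to a conductor-like polarizable continuum model of acetonitrile at B3LYP-D3(BJ)/def2-SVP, in electronic energy, raises the barrier, counted from the separated molecules, by 1.2 kcal/mol. Going from the gas phase to the SMD (solvation model based on density) continuum model of toluene at B3LYP-D3(BJ)/def2-SVP, in electronic energy, moves the barrier, counted from the separated molecules, by 0.3 kcal/mol: the two values count as about the same.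

Where does the step lead? The path ends with a -9.9 kcal/mol reaction energy at ωB97M-V/def2-TZVP//B3LYP-D3(BJ)/def2-SVP in the gas phase, in electronic energy, between the minima at the two ends of the path. The free molecules show a -13.6 kcal/mol reaction energy at ωB97M-V/def2-TZVP//B3LYP-D3(BJ)/def2-SVP in the gas phase, in electronic energy, between the separate, relaxed molecules of the two sides. As for the energy of the whole reaction, the blind forecast of -11.0 kcal/mol for the reaction energy in electronic energy between the separate, relaxed molecules of the two sides at ωB97M-V/def2-TZVP//B3LYP-D3(BJ)/def2-SVP in the gas phase lies 2.6 kcal/mol over the calculated value.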